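Two groups sit on the ring at the left of `O=[c:5]1[o:2][c:9](-c2ccc(Cc3ccccc3)cc2)[n:6][s:1]1>>O=[C:5]=[O:2].c1ccc(Cc2ccc([C:9]#[N+:6][S-:1])cc2)cc1`: a carbonyl oxygen on C5 and an aryl group on C9. As drawn, from left to right, this step is a loss of carbon dioxide from a 1,3,4-oxathiazol-2-one to a nitrile sulfide.

What makes up the ring? It has five members, in the order S1, C5, O2, C9, N6, and N6 closes back onto S1. C5 stands between S1 and O2 and also carries the carbonyl oxygen. C9 stands between O2 and N6. Neither N6 nor S1 carries a substituent.

What is the aryl group on C9? It is a benzene ring joined to C9 by one of its carbons, and para to that carbon stands a benzyl group: a methylene carrying a phenyl ring. No bond in this group changes in the step as drawn.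

Which bonds break? There are two, C9-O2 and S1-C5. Both are ring bonds. O2 stays bonded to C5, and N6 stays bonded to both C9 and S1, so the ring comes apart into two molecules. One molecule enters and two leave; no other reagent takes part.

What is new in each product? C5-O2 rises to a double bond. C5 now bears two oxygens and no other neighbour, which gives `O=C=O`. The other product is `[S-:1][N+:6]#[C:9]c1ccc(Cc2ccccc2)cc1`. In it C9-N6 is a triple bond, C9 still bears the aryl group, N6 bears a formal positive charge, and S1, bonded to N6 alone, bears a formal negative charge.

Both barriers are electronic energies in the gas phase, counted from the reactant at its lowest located minimum, on geometries from B3LYP-D3(BJ)/def2-SVP. 39.9 kcal/mol at M06-2X/def2-TZVP, 41.0 kcal/mol at ωB97M-V/def2-TZVP: this step's barrier moves by +1.1 kcal/mol between the two. For that change the class's median is +1.1 kcal/mol over 170 steps computed alike; eight of ten lie between +0.7 kcal/mol and +1.2 kcal/mol; this step lies inside that span. For a next step of this class computed alike: add the class's median to the barrier at M06-2X/def2-TZVP and allow for 0.4 kcal/mol: in eight of ten or more of these steps the sum lay that near the barrier at ωB97M-V/def2-TZVP. For this step too the sum came within the allowance: 41.0 kcal/mol, 0.0 kcal/mol from its barrier at ωB97M-V/def2-TZVP; without the median added the miss is 1.1 kcal/mol; this step is one of the 170 steps counted.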